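What could the forecaster see? The structures, the bonds that change, the level and the medium. It saw no number of the calculation. I start where it started, from the drawing.

The step as drawn: `C[CH:5]=[N+:2]=[N-:4].CC(C)[C:6]1=[CH:7]CCC1>>CC(C)[C@:6]12CCC[C@H:7]1[C@@H:5](C)[N:2]=[N:4]2`.

As drawn, from left to right, this step is a 1,3-dipolar cycloaddition of a diazo compound to an alkene.

Partner A is `C[CH:5]=[N+:2]=[N-:4]`, which bears N2, N4 and C5, and partner B is `CC(C)[C:6]1=[CH:7]CCC1`, which bears C6 and C7.

I read the drawing atom by atom. C5 carries a methyl group and one hydrogen. N2 sits between C5 and N4. C6 carries an isopropyl group. C6 and C7 share the double bond, and that bond lies inside a five-membered ring. C7 carries one hydrogen.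

Two bonds form: C5-C7 and N4-C6. That closes a new ring through C5, N2, N4, C6 and C7. C7-C6 drops to a single bond. C5-N2 drops to a single bond. In the product, N2 and N4 are joined by a double bond, and C6 carries no hydrogen. That is all the drawing gives me.

Now the forecaster's reasoning. It reasoned that the isopropyl group on C6 would hold back closure at that end. It expected C5-C7 to be distinctly shorter than N4-C6 at the transition state. It guessed a length for each of the two forming bonds on that ground.

Next, the look of the transition state. The forecaster reasoned that two new sigma bonds would replace two pi bonds. It expected a strongly exothermic step and therefore an early transition state. Both forming bonds should still be long there, and the dipole should only be starting to bend.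

Then the height. The forecaster judged that the alkene would offer no electron-withdrawing group to ease the climb. It thought the methyl group on C5 would add a further cost. It guessed a figure for the barrier above the complex of the two partners.

I turn to the calculation, one item at a time. Carbon end of the new ring: the optimised transition state has a C5-C7 distance of 2.29 Å at the transition state. The forecast of 2.20 Å for C5-C7 proved 0.09 Å too short, which counts as a hit.

Nitrogen end: the same structure has an N4-C6 distance of 2.33 Å. The forecast of 2.55 Å for N4-C6 proved 0.22 Å too long.

For scale, the product end of the path has a C5-C7 distance of 1.55 Å at the product end of the path and an N4-C6 distance of 1.50 Å.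

Lengths are settled. Now the electrons. The bond orders are of Wiberg's kind, in the IAO basis and the charges are IAO charges, at B3LYP-D3(BJ)/def2-SVP. The forming bonds carry a bond order of 0.32 for C5-C7 at the transition state and a bond order of 0.26 for N4-C6. The bonds already on the drawing carry a bond order of 1.29 for C5-N2, a bond order of 1.54 for C7-C6 and a bond order of 2.25 for N2-N4.

How far has the step come? C5-C7 stands at 33% of its change in bond order, and N4-C6 stands at 28% of its change in bond order. On average the two forming bonds stand at 30% of their change in bond order. I also note a synchronicity of 0.91 at the transition state. Along the path the bonds change in one stage. Concerning the look of the transition state, the blind forecast that the transition state would be early holds: the transition state is early.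

Charge moves as well. Partner A has given up 0.05 e of charge at the transition state, and partner B has taken up 0.05 e of charge at the transition state.

Now the energy. Unless the sentence names something else, read every energy as electronic energy at ωB97M-V/def2-TZVP on geometries from B3LYP-D3(BJ)/def2-SVP in the gas phase and every barrier as measured from the complex of the two partners. I begin with the cost of bending the partners. The electronic distortion energy of partner B at B3LYP-D3(BJ)/def2-SVP in the gas phase, 8.8 kcal/mol, is smaller than that of partner A, 18.2 kcal/mol. The 18.2 kcal/mol of electronic energy to distort partner A, the 8.8 kcal/mol of electronic energy to distort partner B and the electronic interaction energy of -15.2 kcal/mol between them add up to the barrier of 11.8 kcal/mol in electronic energy above the separated molecules at B3LYP-D3(BJ)/def2-SVP in the gas phase.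

The two ends of the step lie apart by a reaction energy of -38.6 kcal/mol between the minima at the two ends of the path, in electronic energy at ωB97M-V/def2-TZVP//B3LYP-D3(BJ)/def2-SVP in the gas phase.

One number remains, the climb from the complex. The calculation gives a barrier of 19.8 kcal/mol above the complex of the two partners, in electronic energy at ωB97M-V/def2-TZVP//B3LYP-D3(BJ)/def2-SVP in the gas phase. As for the height, the blind forecast of 20.0 kcal/mol for the barrier in electronic energy above the complex of the two partners at ωB97M-V/def2-TZVP//B3LYP-D3(BJ)/def2-SVP in the gas phase proved 0.2 kcal/mol too high, which counts as a hit.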